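`CCC(=O)[C:4](=[CH2:8])[CH2:6][N+:3](C)(C)[O-:5]>>CCC(=O)[C:4]([CH2:8][O:5][N:3](C)C)=[CH2:6]`

`CC(=O)O[C:4](=[CH2:8])[CH2:6][N+:3](C)(C)[O-:5]>>CC(=O)O[C:4]([CH2:8][O:5][N:3](C)C)=[CH2:6]`

As drawn, from left to right, either reaction is a [2,3]-Meisenheimer rearrangement of an allylic amine oxide.

Both reactions share one reacting core: an amine oxide whose nitrogen N3 carries two methyl groups, a formal positive charge and the negatively charged oxygen O5, and whose third substituent is an allyl unit built from C6, C4 and C8. In that unit, C6 is the methylene bonded to N3, C4 is the central carbon, and C8 is the methylene end of the carbon-carbon double bond. The bond changes are common to the propanoyl member and the acetoxy member. The new bond C8-O5 forms and C6-N3 breaks, while C8-C4 drops to a single bond and C4-C6 rises to a double bond. The one group that differs stands on C4. The propanoyl member has a propanoyl group there, attached through its carbonyl carbon; the acetoxy member has an acetoxy group, attached through its singly bonded ester oxygen. C4 keeps its three neighbours, and these include C6 and C8, the two carbons where a bond is lost and a bond forms. Each product is a neutral hydroxylamine ether in which O5 links N3 to C8, and C6 is now a terminal methylene on C4.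

All barriers here come from one level, B3LYP-D3(BJ)/def2-SVP, in the gas phase; the zero of both barriers is the reactant at its lowest located minimum; no lower barrier is named where the two lie within 1.0 kcal/mol; both kinds of energy rest on the geometries computed at B3LYP-D3(BJ)/def2-SVP, and the harmonic frequencies are computed there too; 298.15 K and 1 atm, ideal gas, are the conditions of the free energies.

For the propanoyl member the barrier in electronic energy is 10.0 kcal/mol, for the acetoxy member it is 15.7 kcal/mol; the propanoyl member's is the lower by 5.7 kcal/mol.

The propanoyl member's barrier stands at 9.6 kcal/mol and the acetoxy member's at 12.7 kcal/mol in free energy: the two lie 3.1 kcal/mol apart, and the propanoyl member has the lower barrier.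

Going from electronic energy to free energy, the barrier of the propanoyl member moves by -0.4 kcal/mol, that of the acetoxy member by -3.0 kcal/mol; the acetoxy member's barrier less the propanoyl member's makes a gap of +5.7 kcal/mol before the change and of +3.1 kcal/mol after, a move of 2.6 kcal/mol.

Taking the counted pairs of the class together, 196 pairs of 103 reactions, a gap moves by 0.6 kcal/mol in the median where a barrier moves by 1.2 kcal/mol (sizes alone), and by 1.0 kcal/mol or less in eight pairs of ten; taken over the 110 pairs whose gap is called in electronic energy: the same order in free energy in 94, the other order in none, too close to call in 16; this pair is among those counted.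

When a further pair of the class is taken up, what the gap is in electronic energy serves as the estimate in free energy, and eight of ten stay within 1.0 kcal/mol of that; the barriers themselves move at least twice as far: 1.2 kcal/mol in the median against 0.6 kcal/mol; these numbers are on the change of the kind of energy alone, not on how true the harmonic treatment is.

With 2.6 kcal/mol, the move of this pair's gap lies beyond the allowance of 1.0 kcal/mol; the propanoyl member has the lower barrier in electronic energy and in free energy alike: the order holds.

How often such an estimate holds was counted on some computed cases of the class; for further cases it may hold less often.

Outside that comparison, on the same geometries, the more reliable ωB97M-V/def2-TZVP gives electronic barriers of 17.3 kcal/mol for the propanoyl member and 27.2 kcal/mol for the acetoxy member.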